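Bonds to make, reading `[CH:3]#[N+:7][CH2-:5].C[C:6]#[C:4]c1cccnc1>>C[C:6]1=[C:4](c2cccnc2)[CH2:5][N:7]=[CH:3]1`: C3-C6 and C5-C4, with none to break outright. As drawn, from left to right, this step is a 1,3-dipolar cycloaddition of a nitrile ylide to an alkyne.

The ylide `[CH:3]#[N+:7][CH2-:5]` is a chain of three heavy atoms, C3, N7 and C5. C3 is a terminal carbon with one hydrogen, joined to N7 by a triple bond. N7 carries the formal positive charge. C5, a methylene end, carries the formal negative charge. The alkyne `C[C:6]#[C:4]c1cccnc1` has its triple bond between C6 and C4. C6 bears a methyl group. C4 bears a pyridine ring, attached through a ring carbon one atom away from the ring nitrogen. The new C3-C6 bond joins the hydrogen-bearing end of the ylide to the methyl-bearing alkyne carbon, and the new C5-C4 bond joins the methylene end to the pyridine-bearing carbon. C6-C4, a triple bond in the alkyne, is a double bond in the product. The carbon-nitrogen triple bond of the ylide is a double bond there too. New in the product is a five-membered ring with no formal charges.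

In this class two molecules meet at the saddle point; level, geometries and harmonic frequencies: B3LYP-D3(BJ)/def2-SVP; ideal gases, 298.15 K, 1 atm each; barriers count from the separated molecules. A free energy of activation holds more than the electronic barrier: the changes in zero-point energy and thermal enthalpy, and the entropy change times minus the temperature. In electronic energy the barrier is 7.7 kcal/mol, in free energy 21.0 kcal/mol: this step's correction comes to +13.3 kcal/mol. By itself the entropy term is +12.7 kcal/mol: two molecules that moved freely are one unit at the saddle point, and that motion is now vibration. 167 of this class's steps give a median correction of +12.6 kcal/mol; their middle four fifths span +11.6 kcal/mol to +13.7 kcal/mol; the step told here lies inside that range. With only the electronic barrier of a further step in hand: add 12.6 kcal/mol, keep 1.1 kcal/mol as margin; at least four of five counted steps lay inside. Here: 7.7 kcal/mol plus 12.6 kcal/mol makes 20.3 kcal/mol, against 21.0 kcal/mol computed: 0.7 kcal/mol apart, inside the margin.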